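`C/[N:8]=[N+:2](\C)[N-:4]C(=O)C(F)(F)F.CC[C:9]#[CH:3]`

N8-C3 and N4-C9 are the two bonds that have to be made in `C/[N:8]=[N+:2](\C)[N-:4]C(=O)C(F)(F)F.CC[C:9]#[CH:3]>>CC[C:9]1=[CH:3][N:8](C)[N:2](C)[N:4]1C(=O)C(F)(F)F`. No bond is drawn as broken.

The step drawn here, read from left to right, is a 1,3-dipolar cycloaddition of an azimine to an alkyne.

What does the azimine bring? Its three nitrogens form an open chain, N8, N2, N4. N8 carries a methyl group and is double-bonded to N2. N2 carries another methyl group and the formal positive charge, and a single bond joins it to N4. N4 carries the formal negative charge and the trifluoroacetyl group, whose carbonyl carbon is bonded directly to N4 and whose other carbon bears three fluorines.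

What does the alkyne bring? It is a terminal alkyne, with C3 and C9 joined by the triple bond. C3 is the end carbon and carries one hydrogen. C9 carries the ethyl group.

Which atom meets which? N8, the end of the chain with the methyl group, bonds to C3, the carbon with the hydrogen. N4, the end with the trifluoroacetyl group, bonds to C9, the carbon with the ethyl group. At the saddle point the reacting atoms form a ring of five atoms.

What does the product look like? It is a five-membered ring that runs N8, N2, N4, C9, C3. N8-N2 drops to a single bond, and C3-C9 is a double bond in the product. The product carries no formal charge, and each of its three nitrogens has three single bonds.

One level serves throughout, B3LYP-D3(BJ)/def2-SVP, and the energies are electronic; a barrier is counted from the separated molecules; every structure stays as optimised in the gas phase; a solvent model changes the energy alone.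

This step's barrier stands at 5.4 kcal/mol in the gas phase and at 8.6 kcal/mol in a conductor-like polarizable continuum model of toluene; the shift with the change of medium is +3.2 kcal/mol.

Taking the 406 counted steps of the class together, the shift of the barrier has +2.0 kcal/mol as its median and +0.8 kcal/mol to +3.3 kcal/mol as the span of eight in ten; this step is one of the counted; it lies within that span.

For a further step that belongs to this class, add 2.0 kcal/mol to the value in the gas phase, and the result estimates that step's barrier in the conductor-like model of toluene; that estimate has a margin of 1.3 kcal/mol, the span's greatest distance from the median; the margin tells how well the one medium's barrier can stand in for the other's, nothing on the continuum model's accuracy; more than half of the median shift is margin here (1.3 kcal/mol of 2.0 kcal/mol): the direction carries to a further step, the size much less so.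

With this step's own numbers the rule reads 5.4 kcal/mol plus 2.0 kcal/mol, or 7.4 kcal/mol, beside 8.6 kcal/mol computed in the conductor-like model of toluene, so that 1.2 kcal/mol lies between the two, inside the margin; with nothing added the gap would be 3.2 kcal/mol.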